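Question: in `C[C:2]#[N+:6][O-:5].O=[N+]([O-])c1ccc([C:1](c2ccccc2)=[S:3])cc1>>C[C:2]1=[N:6][O:5][C@@:1](c2ccccc2)(c2ccc([N+](=O)[O-])cc2)[S:3]1`, which bonds change, how far has each come at the transition state, and how high is the barrier?

Two bonds have to form: C2-S3 and O5-C1. No bond disappears entirely in the drawing. C2-N6, drawn triple, is drawn double in the product, and S3-C1 drops to a single bond. As drawn, from left to right, this step is a 1,3-dipolar cycloaddition of a nitrile oxide to a thiocarbonyl group. Partner A is `C[C:2]#[N+:6][O-:5]`, which bears C2, O5 and N6, and partner B is `O=[N+]([O-])c1ccc([C:1](=[S:3])c2ccccc2)cc1`, which bears C1 and S3. In partner A, N6 carries a formal positive charge and O5 a formal negative charge; both atoms are neutral in the product. C2 bears a methyl group, while C1 bears a phenyl ring and a para-nitrophenyl ring. The product ring, as drawn, has five members: C1, S3, C2, N6 and O5.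

Do the new bonds arise in a single stage, and in what sequence? The path runs in one stage, and along the path C2-S3 changes before O5-C1. How long are they at the saddle point? The optimised structure has lengths of 2.35 Å for C2-S3 and 2.46 Å for O5-C1 at the transition state, against C2-S3 at 1.77 Å at the product end of the path and O5-C1 at 1.43 Å.

How far has each bond come? Charges are IAO charges and bond orders are Wiberg bond orders in the IAO basis, at B3LYP-D3(BJ)/def2-SVP. In this measure, the bond order of C2-S3 at the transition state, 0.33, is larger than that of O5-C1, 0.18. C2-S3 stands at 31% of its change in bond order at the transition state, and O5-C1 stands at 18% of its change in bond order. Around the ring, the saddle point has C2-N6 with a bond order of 2.12, S3-C1 with a bond order of 1.50 and N6-O5 with a bond order of 1.40. Where between reactant and product does this structure lie? The saddle point is early, with a synchronicity of 0.74 at the transition state. Which partner gives electrons? Partner A has given up 0.03 e of charge at the transition state, and partner B has taken up 0.03 e of charge at the transition state.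

How high is the climb? Barriers are counted from the complex of the two partners; unless something else is named they are given in electronic energy, in the gas phase, at ωB97M-V/def2-TZVP//B3LYP-D3(BJ)/def2-SVP. The calculation gives a barrier in electronic energy above the complex of the two partners at ωB97M-V/def2-TZVP//B3LYP-D3(BJ)/def2-SVP in the gas phase that comes to 11.8 kcal/mol. Where does the step end? For the closed ring, the computed result is a reaction energy in electronic energy between the minima at the two ends of the path at ωB97M-V/def2-TZVP//B3LYP-D3(BJ)/def2-SVP in the gas phase that comes to -35.6 kcal/mol.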